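What does one group on a carbon that is about to gain a bond do to this ring closure? Let us put both reactions on the board. The dioxolanyl member is `C1COC([C:6]#[N+:2][S-:1])O1.CC(C)(C)[C:5]#[CH:7]>>CC(C)(C)[c:5]1[c:6](C2OCCO2)[n:2][s:1][cH:7]1`, and the methyl member is `C[C:6]#[N+:2][S-:1].CC(C)(C)[C:5]#[CH:7]>>CC(C)(C)[c:5]1[c:6](C)[n:2][s:1][cH:7]1`. Each starts from the same alkyne, `[CH:7]#[C:5]C(C)(C)C`, with its tert-butyl group on C5 and a hydrogen on C7. The other partner is a chain of three atoms, S1, N2 and C6, with a formal negative charge on S1, a formal positive charge on N2 and a triple bond between N2 and C6. Two bonds form, C6-C5 and S1-C7, and S1, N2, C6, C5 and C7 end up in one ring. The change sits directly on C6, an atom that gains a bond: a methyl group in one member, a dioxolanyl group in the other. Everything else on the board is identical.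

We have three things to ask. What happens to the barrier? Which of the two new bonds has come further at the saddle point, and does the answer differ between the members? What charge does C6 carry there, with a different group attached?

Energies come in here, and we settle the terms: what follows is electronic energy at ωB97M-V/def2-TZVP on geometries from B3LYP-D3(BJ)/def2-SVP in the gas phase wherever nothing else is named, with each barrier counted from the separated molecules. For the barrier itself, in the calculation from the methyl member to the 1,3-dioxolan-2-yl member the barrier in electronic energy above the separated molecules at ωB97M-V/def2-TZVP//B3LYP-D3(BJ)/def2-SVP in the gas phase goes down by 3.2 kcal/mol, from 16.6 kcal/mol to 13.4 kcal/mol.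

Now we walk to each saddle point, and we need two terms for that: by bond order is meant the Wiberg bond order in the IAO basis, by charge the IAO charge, at B3LYP-D3(BJ)/def2-SVP. On position along the path, the transition state is early in both members. We start with C6-C5, the bond at the changed carbon, and hold S1-C7 beside it. In the optimised structures, S1-C7 and C6-C5 are about equally far along at the transition state of the methyl member, and S1-C7 and C6-C5 are about equally far along at the transition state of the 1,3-dioxolan-2-yl member. Across the pair, the two members are about the same in the share of its change in bond order that C6-C5 has made, the share of its change in bond order that S1-C7 has made, the charge on S1 and the charge on C7, all at the transition state.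

That leaves the two carbons of C6-C5 themselves. At C6, the carbon that carries the change, the charge on C6 at the transition state of the methyl member, 0.10 e, is more positive than that at the transition state of the 1,3-dioxolan-2-yl member, 0.03 e. Its partner C5 shows -0.09 e on C5 at the transition state of the methyl member, and the other member shows -0.07 e on C5 at the transition state of the 1,3-dioxolan-2-yl member.

Then we follow the step to its end, the finished rings `CC(C)(C)c1csnc1C1OCCO1` and `Cc1nscc1C(C)(C)C`. Where the step ends, the reaction energy in electronic energy between the separate, relaxed molecules of the two sides at ωB97M-V/def2-TZVP//B3LYP-D3(BJ)/def2-SVP in the gas phase for the 1,3-dioxolan-2-yl member, -87.0 kcal/mol, is lower than that for the methyl member, -81.8 kcal/mol. A final pair of barriers goes on the board: the barrier in electronic energy above the separated molecules at B3LYP-D3(BJ)/def2-SVP in the gas phase for the methyl member, 12.2 kcal/mol, is higher than that for the 1,3-dioxolan-2-yl member, 8.3 kcal/mol.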